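`C/[C:3](C1OCCO1)=[S+:9]\[O-:7].C[C:1]#[C:4]Br>>C[C@:3]1(C2OCCO2)[S:9][O:7][C:1](C)=[C:4]1Br`

`C/[C:3](c1c(F)c(F)c(F)c(F)c1F)=[S+:9]\[O-:7].C[C:1]#[C:4]Br>>C[C@@:3]1(c2c(F)c(F)c(F)c(F)c2F)[S:9][O:7][C:1](C)=[C:4]1Br`

As drawn, from left to right, either reaction is a 1,3-dipolar cycloaddition of a sulfine (a thiocarbonyl oxide) to an alkyne.

The one change between the two drawings is the group on C3 of the sulfine. The 1,3-dioxolan-2-yl member has a saturated ring of five atoms there, three carbons and two oxygens, attached through the carbon between the two oxygens. The pentafluorophenyl member has a benzene ring there that bears five fluorines, attached through its sixth ring carbon. Everything else is shared. In each sulfine, C3 also bears a methyl group and is double-bonded to S9, which bears O7; the drawing puts a positive charge on S9 and a negative charge on O7. The partner is an alkyne, with a methyl group on C1, a bromine on C4, and a triple bond between those two carbons. In both members two bonds form: C3-C4 and O7-C1. No drawn bond breaks outright. C3-S9 drops to a single bond, and C4-C1 drops to a double bond. The changed group stands directly on C3, an atom that gains a new bond, and is itself no part of the new ring. Each product is a neutral ring of five atoms, running C3, S9, O7, C1, C4 and back to C3, with the double bond between C1 and C4. In it, C3 bears the changed group, the methyl group, S9 and C4.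

For either member a barrier is the height above the separated molecules; each structure is the one optimised at B3LYP-D3(BJ)/def2-SVP, whatever the level of its energy; gaps of 1.0 kcal/mol or less are left uncalled; every barrier below is an electronic energy in the gas phase. The 1,3-dioxolan-2-yl member comes to a barrier of 24.7 kcal/mol at M06-2X/def2-TZVP, the pentafluorophenyl member to one of 23.4 kcal/mol; the gap is 1.3 kcal/mol, and the lower barrier is the pentafluorophenyl member's. At ωB97M-V/def2-TZVP the barrier is 23.1 kcal/mol for the 1,3-dioxolan-2-yl member and 21.8 kcal/mol for the pentafluorophenyl member; between the two lies a gap of 1.3 kcal/mol, the pentafluorophenyl member being the lower. Set against M06-2X/def2-TZVP, ωB97M-V/def2-TZVP moves the 1,3-dioxolan-2-yl member's barrier by -1.6 kcal/mol and the pentafluorophenyl member's by -1.6 kcal/mol; the gap, the pentafluorophenyl member's barrier less the 1,3-dioxolan-2-yl member's, stays at -1.3 kcal/mol: no move, to the tenth. Across 566 counted pairs of 461 reactions in this class, the sizes of the moves have these medians: 0.6 kcal/mol for a barrier, 0.2 kcal/mol for a gap; for eight of ten gaps the move is 0.5 kcal/mol or less; the order that is called at M06-2X/def2-TZVP, in 259 pairs, stands at ωB97M-V/def2-TZVP in 251, is turned round in none and is too close to call in 8; the count holds this pair too. As for a further pair of this class, the estimate of the gap at ωB97M-V/def2-TZVP is the gap at M06-2X/def2-TZVP, to within 0.5 kcal/mol in eight cases of ten; a single barrier is another matter: its median move, 0.6 kcal/mol, is at least twice the gap's, 0.2 kcal/mol; how true either level is lies outside these numbers. With 0.0 kcal/mol, the move of this pair's gap lies within the 0.5 kcal/mol that eight of ten keep; the pair's order holds: the pentafluorophenyl member has the lower barrier at M06-2X/def2-TZVP and at ωB97M-V/def2-TZVP.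

How often such an estimate holds was counted on some computed cases of the class; for further cases it may hold less often.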